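Both paths start from one and the same ether, `C/[CH:7]=[CH:3]\[CH2:8][O:5]/[CH:2]=[CH:1]/c1ccccn1`. The oxygen O5 carries two carbon chains. On one side lies the double bond between C2 and C1, with the pyridine ring on C1. On the other side lies the methylene carbon C8, joined to C3, and C3 is double-bonded to C7, which carries the methyl group. Count along the chain from C1 through C2, O5, C8 and C3 to C7 and you have six atoms, and its two ends are the carbons that must join.

Both paths make the same change: `C/[CH:7]=[CH:3]\[CH2:8][O:5]/[CH:2]=[CH:1]/c1ccccn1>>C[C@@H:7]([CH:3]=[CH2:8])[C@H:1](c1ccccn1)[CH:2]=[O:5]`. C1-C7 forms. O5-C8 breaks. C2-O5 rises to a double bond, and an aldehyde appears. C8-C3 rises to a double bond, and a new vinyl group appears. C1-C2 drops to a single bond, and C3-C7 drops to a single bond.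

The list of bonds gives no fork. The fork lies in the name of the path: at the transition state the reacting atoms form a ring of six atoms, a chair on one path and a boat on the other. The chair path ends at `[CH2:8]=[CH:3][C@H:7](C)[C@@H:1]([CH:2]=[O:5])c1ccccn1` and the boat path at `[CH2:8]=[CH:3][C@@H:7](C)[C@@H:1]([CH:2]=[O:5])c1ccccn1`. These two stereoisomers are drawn with the same arrangement at C1 and the opposite arrangement at C7.

Three questions are open. How far have the bonds come at each transition state? What barrier does each path have from the shared starting ether? And do the two products separate the paths?

By bond order is meant the Wiberg bond order in the IAO basis, at B3LYP-D3(BJ)/def2-SVP.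

Take the chair path. The optimised structure on this path shows lengths of 2.46 Å for C1-C7 and 2.02 Å for O5-C8 at the chair transition state. Of those two bonds, which has moved on further? At the chair transition state, C1-C7 is less advanced than O5-C8.

Now the boat path, with the same six atoms. The calculation finds lengths of 2.52 Å for C1-C7 and 2.07 Å for O5-C8 at the boat transition state. The same question applies here, and at the boat transition state, O5-C8 is further along than C1-C7. Where do these structures lie along their paths? The transition state is central in both paths.

Now the heights. Unless something else is named, an energy here is an electronic energy at ωB97M-V/def2-TZVP on geometries from B3LYP-D3(BJ)/def2-SVP in the gas phase, and a barrier is counted from the reactant at its lowest located minimum. Measure both transition states against the shared ether, and going from the boat path to the chair path lowers the barrier in electronic energy above the reactant at its lowest located minimum at ωB97M-V/def2-TZVP//B3LYP-D3(BJ)/def2-SVP in the gas phase by 5.4 kcal/mol, from 37.3 kcal/mol to 31.9 kcal/mol. The chair path is favoured over the boat path, of the paths computed.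

Where do the two transition states differ? Start with the bond being made: C1-C7 at the boat transition state, 2.52 Å, is longer than that bond at the chair transition state, 2.46 Å. Then the bond being broken: O5-C8 at the boat transition state, 2.07 Å, is longer than that bond at the chair transition state, 2.02 Å. And how do the shares of bond-order change compare? The two paths are about the same in the share of its change in bond order that C1-C7 has made and the share of its change in bond order that O5-C8 has made, all at the transition state.

The products come next. The reaction energy in electronic energy between the separate, relaxed molecules of the two sides at ωB97M-V/def2-TZVP//B3LYP-D3(BJ)/def2-SVP in the gas phase on the boat path, -14.0 kcal/mol, and that on the chair path, -14.1 kcal/mol, are about the same.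

One more reading of the two barriers remains: the barrier in electronic energy above the reactant at its lowest located minimum at B3LYP-D3(BJ)/def2-SVP in the gas phase on the chair path, 25.6 kcal/mol, is lower than that on the boat path, 30.2 kcal/mol.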